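What has to be made and broken in `CC(C)(C)O[C@H:7]1[C:3](C)=[C:6](C)[C:2]1=O>>CC(C)(C)O/[CH:7]=[C:3](\C)[C:6](C)=[C:2]=O`, and what does each reacting atom carry on either side of the arrow?

Start with the bonds. C2-C7 is the one bond that breaks, C2-C6 and C3-C7 each rise to a double bond, and C6-C3 drops to a single bond. The step drawn here, read from left to right, is an electrocyclic ring opening of a cyclobutenone to a vinylketene.

Now go slowly through the reactant, `C[C:6]1=[C:3](C)[C@H:7](OC(C)(C)C)[C:2]1=O`. It is a four-membered ring of carbon atoms, and going round it you meet C2, then C6, then C3, then C7, and then C2 again. C2 is the ketone carbon of the ring: it bears a doubly bonded oxygen and has single bonds to C6 and C7. C6 and C3 are the two alkene carbons, joined to each other by the ring's double bond, and each bears one methyl group. C7 is the saturated ring carbon. It bears one hydrogen and a tert-butoxy group, attached through the oxygen, and it is a stereocentre as drawn.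

Cutting C2-C7 opens the ring, and the product, `C[C:6](=[C:2]=O)/[C:3](C)=[CH:7]/OC(C)(C)C`, is an open chain. What is new in it is a ketene end, in which C2 is doubly bonded to both its oxygen and C6, and an enol ether end, in which C7 is doubly bonded to C3 and bears the tert-butoxy group and its hydrogen. C6-C3 links these two ends, and each of those two atoms still bears its methyl group.

Barriers from the reactant at its lowest located minimum, in electronic energy, in the gas phase, on geometries optimised at B3LYP-D3(BJ)/def2-SVP. Between B3LYP/def2-SVP and B3LYP-D3(BJ)/def2-SVP this step's barrier moves by -0.4 kcal/mol: from 24.0 kcal/mol to 23.6 kcal/mol. The 578 steps of its class computed alike show -0.5 kcal/mol in the median for that change, eight of ten between -1.3 kcal/mol and +0.1 kcal/mol: this step lies inside that span. Between B3LYP/def2-SVP and B3LYP-D3(BJ)/def2-SVP the class's median move is small, -0.5 kcal/mol: on a next step of this class computed alike it is the allowance that counts: 0.8 kcal/mol around the barrier at B3LYP/def2-SVP with the median added, as in eight of ten or more of these steps. For this step the sum is 23.5 kcal/mol and the barrier at B3LYP-D3(BJ)/def2-SVP 23.6 kcal/mol: 0.1 kcal/mol apart, within the allowance.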